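`CCC[C:9]#[N+:8][S-:2].c1cc([C:1]#[CH:6])co1>>CCC[c:9]1[n:8][s:2][c:1](-c2ccoc2)[cH:6]1`

`Fc1ccccc1[C:9]#[N+:8][S-:2].c1cc([C:1]#[CH:6])co1>>Fc1ccccc1-[c:9]1[n:8][s:2][c:1](-c2ccoc2)[cH:6]1`

One class holds both reactions shown: taken from left to right as drawn, either one is a 1,3-dipolar cycloaddition of a nitrile sulfide to an alkyne.

The propyl member and the 2-fluorophenyl member differ in a single group, the one on C9. In each member the left-hand side holds two molecules. One is a nitrile sulfide, with S2 bound to N8 and N8 triply bound to C9, a formal positive charge on N8 and a formal negative charge on S2. The other is an alkyne, with C1 triply bound to C6, a furan ring on C1 and a hydrogen on C6. The right-hand side holds one molecule, built around a new five-membered ring of one sulfur, one nitrogen and three carbon atoms. Two bonds form in both members: C9-C6 and S2-C1. The ring then runs S2, N8, C9, C6, C1 and back to S2. No connection between these atoms is gone: C9-N8 and C6-C1, triple on the left-hand side, stand as ring bonds on the right-hand side, and the formal charges are absent there.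

The changed group sits directly on C9, an atom of the new bond C9-C6, on both sides of each reaction. In the propyl member C9 carries the methylene end of a straight three-carbon chain. In the 2-fluorophenyl member C9 carries a benzene ring through one ring carbon, and the fluorine stands on the adjacent ring carbon, further off from C9.

One definition serves both members: right-hand side less left-hand side, taken between the separate, relaxed molecules of the two sides; a difference of 1.0 kcal/mol or less is too close to call; above that, the lower reaction energy is the more negative or less positive one; reactants and products keep their gas-phase structures, and the solvent model is applied to these in a single-point calculation; only the medium changes; the reaction energies stay electronic and at B3LYP-D3(BJ)/def2-SVP.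

The reaction energies in the gas phase are -80.2 kcal/mol (the propyl member) and -81.5 kcal/mol (the 2-fluorophenyl member); the two differ by 1.3 kcal/mol, with the 2-fluorophenyl member the lower.

Taken in a conductor-like polarizable continuum model of toluene, the reaction energy is -77.8 kcal/mol in the propyl member's case and -79.6 kcal/mol in the 2-fluorophenyl member's; the 2-fluorophenyl member's reaction energy is the lower of the two, by 1.8 kcal/mol.

The difference, the 2-fluorophenyl member's reaction energy less the propyl member's, is what a formal exchange would cost or give: the 2-fluorophenyl member's reaction forwards together with the propyl member's backwards.

On going from the gas phase to the conductor-like model of toluene the reaction energy of the propyl member shifts by +2.4 kcal/mol, the one of the 2-fluorophenyl member by +1.9 kcal/mol; that takes the difference from -1.3 kcal/mol to -1.8 kcal/mol: a change of 0.5 kcal/mol.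

From 281 reactions of this class 363 pairs were formed and counted: a pair's difference changes by a median of 0.2 kcal/mol, against 1.8 kcal/mol for a reaction energy alone, both as sizes; in eight pairs out of ten the change is 0.6 kcal/mol or less; of 186 pairs with a lower member in the gas phase, that member is still the lower in the conductor-like model of toluene in 176, the other one in none, and the call is too close in 10; that count includes this pair.

If a further pair from the class is to be judged, the difference in the gas phase is kept as the estimate in the conductor-like model of toluene, with 0.6 kcal/mol either way covering eight cases out of ten; the ranking is kept in 176 of 186 ranked pairs; one reaction energy alone shifts by 1.8 kcal/mol in the median, at least double the 0.2 kcal/mol of a difference; whether the continuum model is right in itself, these counts do not say.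

Carried over unchanged, this pair's difference would be off by 0.5 kcal/mol, within the 0.6 kcal/mol allowed; in the gas phase as in the conductor-like model of toluene, the lower reaction energy belongs to the 2-fluorophenyl member.

How often such an estimate holds was counted on some computed cases of the class; for further cases it may hold less often.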